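What sits at the reacting atoms can be read from the step as drawn: `[cH:5]1[cH:8][n:11][n:1][cH:6][n:3]1.CC(C)(C)OC(=O)[CH:10]=[CH2:4]>>CC(C)(C)OC(=O)[C@H:10]1[C@@H:6]2[N:1]=[N:11][C@@H:8]([CH:5]=[N:3]2)[CH2:4]1`. The step drawn here, read from left to right, is a Diels-Alder reaction of an azine with an alkene. The azine `[cH:5]1[cH:8][n:11][n:1][cH:6][n:3]1` is a six-membered ring of three carbon and three nitrogen atoms, in the sequence C5, C8, N11, N1, C6, N3. N11 and N1 are neighbours, and N3 lies between C5 and C6. The two ring carbons that gain a new bond, C8 and C6, each bear one hydrogen; C8 has N11 and C5 as its ring neighbours, and C6 has N1 and N3. C5, the third ring carbon, also bears one hydrogen. The alkene `[CH2:4]=[CH:10]C(=O)OC(C)(C)C` has two different ends: C4 is a methylene end, and C10 bears one hydrogen and the tert-butyl ester group, attached through its carbonyl carbon. The product `CC(C)(C)OC(=O)[C@@H:10]1[CH2:4][C@@H:8]2[CH:5]=[N:3][C@H:6]1[N:1]=[N:11]2` is one bicyclic molecule with C6 and C8 as its bridgeheads. Two bonds form, C8-C4 and C6-C10, which join the methylene carbon to C8 and the ester-bearing carbon to C6. Three bridges of two atoms each link the bridgeheads: N1 and N11, N3 and C5, C10 and C4. C4-C10 drops to a single bond. In the product, N11-N1 and C5-N3 are double bonds, while C8-N11, N1-C6, C5-C8 and C6-N3 are single bonds. The product's drawing assigns a configuration at C6, C8 and C10. By reaction energy is meant the difference between the separate, relaxed molecules of the two sides; only the level of the energy changes: the geometries are those of B3LYP-D3(BJ)/def2-SVP; the energies are electronic, in the gas phase. This step's reaction energy reads -16.9 kcal/mol at B3LYP-D3(BJ)/def2-SVP and -20.2 kcal/mol at ωB97M-V/def2-TZVP: a shift of -3.3 kcal/mol. In this class, with 586 steps counted, the median shift is -3.8 kcal/mol and eight of ten fall between -5.1 kcal/mol and -2.7 kcal/mol; this step, one of those counted, lies inside that span. On a further step of the class, take 3.8 kcal/mol off the value at B3LYP-D3(BJ)/def2-SVP, and the result estimates its reaction energy at ωB97M-V/def2-TZVP, with a margin of 1.3 kcal/mol, that span's farthest reach from its median; it is the shift's spread that the margin measures: how near either level comes to the true value is another matter. Applied to this step, the rule turns -16.9 kcal/mol into -20.7 kcal/mol (less 3.8 kcal/mol), where ωB97M-V/def2-TZVP gives -20.2 kcal/mol, 0.5 kcal/mol away, inside the margin.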